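How high a barrier stands before the aryl radical here closes its new ring? The step as drawn is `n1c2c(c(nc1C(F)(F)F)N(C)C)ncn2Cc1ccc(Cl)[c:4]c1N(C[CH:8]=[CH2:6])C=O>>c12n(cnc1c(N(C)C)nc(C(F)(F)F)n2)Cc1ccc(Cl)[c:4]2[CH2:6][CH:8]CN(C=O)c12`. The change drawn is an attack of an aryl radical on an allyl group that makes a six-membered ring.

In the reactant, C4 is the radical centre of a chlorinated benzene ring. One neighbour of C4 carries the chlorine, the other a nitrogen. That nitrogen bears a formyl group and a methylene group, and the methylene is joined to C8, which is double-bonded to the terminal carbon C6. A further methylene on the benzene ring joins a fused bicyclic ring system with dimethylamino and trifluoromethyl groups; as drawn, none of its bonds changes. One new bond is drawn: C6-C4 forms. C6-C8 becomes a single bond, and in the product C8 carries the radical centre.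

Two questions follow from the drawing. How far apart do C4 and C6 stand at the saddle point? And how far has C6-C8 moved from its length in the reactant? The optimised structures give C6-C4 measuring 2.36 Å in the transition state and a C6-C8 distance of 1.34 Å at the saddle. For comparison there is a C6-C8 distance of 1.32 Å at the start of the path. Next come a C6-C8 distance of 1.49 Å at the path's product end and a C6-C4 distance of 1.51 Å at the product end of the path.

For the energies, barriers start from the path's first minimum, as gas-phase free energy (low modes treated after Grimme, 1 atm and 298 K). The coordinates and energies were produced by OrbMol v2 (a neural network potential). The calculation gives a barrier that comes to 3.6 kcal/mol. Where does the step finish? It comes out with a reaction energy of -39.3 kcal/mol between the path's two minima. A single starting conformer underlies the barrier. The potential was built to copy ωB97M-V in def2-TZVPD.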